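What has to be made and broken, bond by bond, between the labelled atoms of `C[Si](C)(C)CC[CH2:2][c:9]1[n:3][o:4][c:1](=O)[o:8]1>>C[Si](C)(C)CC[CH2:2][N:3]=[C:9]=[O:8].O=[C:1]=[O:4]`? As drawn, from left to right, this step is a loss of carbon dioxide from a dioxazolone to an isocyanate (the Lossen type). One bond has to form, C2-N3, and three have to break: C2-C9, N3-O4 and C1-O8.

What does the reactant `C[Si](C)(C)CC[CH2:2][c:9]1[n:3][o:4][c:1](=O)[o:8]1` consist of? It is a single molecule with a ring of five members: C9, N3, O4, C1 and O8, with O8 joined back to C9. C9 and N3 are drawn with a double bond between them. C1 carries a carbonyl oxygen outside the ring, and O4 and O8 flank it, each on a single bond. C9 carries the side chain through C2, a methylene carbon. Two further methylene groups lead along that chain to a silicon atom with three methyl groups.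

What sits at the reacting atoms? C2 bears two hydrogens, its neighbour in the chain, and C9. N3 has just its two ring neighbours, C9 and O4. None of the five ring atoms bears a hydrogen.

What is new on the right-hand side? The ring is gone, and two molecules stand in its place. In `C[Si](C)(C)CC[CH2:2][N:3]=[C:9]=[O:8]` the new bond C2-N3 puts the chain on nitrogen. C9-O8 rises to a double bond, and C9 now bears two double bonds, one to N3 and one to O8. O4-C1 rises to a double bond, and C1 departs with both its oxygens as `O=C=O`.

The geometries come from B3LYP-D3(BJ)/def2-SVP; the barriers, electronic energies in the gas phase, count from the reactant at its lowest located minimum. -4.3 kcal/mol: by so much this step's barrier moves from B3LYP-D3(BJ)/def2-SVP, 38.8 kcal/mol, to B3LYP-D3(BJ)/def2-TZVP, 34.5 kcal/mol. In its class, 132 steps computed alike, the same change comes to -3.9 kcal/mol in the median and to between -4.5 kcal/mol and -3.1 kcal/mol in eight of ten: this step lies inside that span. The barrier at B3LYP-D3(BJ)/def2-SVP with the class's median added came within 0.8 kcal/mol of the barrier at B3LYP-D3(BJ)/def2-TZVP in eight of ten or more of these steps: allow for as much on a next step of the class. For this step too the sum came within the allowance: 34.9 kcal/mol, 0.4 kcal/mol from its barrier at B3LYP-D3(BJ)/def2-TZVP. With the geometries unchanged, a better level, ωB97M-V/def2-TZVP, gives this step a barrier of 41.7 kcal/mol.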